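`CC(=O)OCC[C:5]1([Cl:2])[N:1]=[N:4]1>>CC(=O)OCC[C:5][Cl:2].[N:1]#[N:4]`

`FC(F)(F)OC[C:5]1([Cl:2])[N:1]=[N:4]1>>FC(F)(F)OC[C:5][Cl:2].[N:1]#[N:4]`

The two reactions shown share their class: either one, taken from left to right as drawn, is a loss of dinitrogen from a diazirine to a carbene.

One group is exchanged between the two structures: the acetoxymethyl member bears an acetoxymethyl group at the position where the trifluoromethoxy member bears a trifluoromethoxy group. The left-hand side of each reaction is one molecule, built around a three-membered ring of C5, N1 and N4, with a double bond between N1 and N4. C5 carries Cl2 and a methylene carbon outside that ring. The right-hand side of each reaction is two molecules: the carbene, in which C5 has Cl2 and the methylene carbon as its two neighbours, and dinitrogen, which consists of N1 and N4. In both reactions, the bonds C5-N1 and C5-N4 break, and the three-membered ring is gone from the right-hand side. N1-N4 is a triple bond on the right-hand side, and it is the one bond there whose order differs from that on the left-hand side. The changed group stands on none of the atoms C5, N1 and N4, and it is bonded to none of them. On both sides of each reaction, it is attached to the methylene carbon, which lies between the group and C5.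

Lower means further towards the negative; at 1.0 kcal/mol or less apart, two reaction energies are too close to call; reactants and products keep their gas-phase structures, and the solvent model is applied to these in a single-point calculation; only the medium changes; the reaction energies stay electronic and at B3LYP-D3(BJ)/def2-SVP; right-hand side less left-hand side, taken between the separate, relaxed molecules of the two sides: that is either member's reaction energy.

The acetoxymethyl member has a reaction energy of 15.9 kcal/mol in the gas phase, the trifluoromethoxy member one of 11.7 kcal/mol, so that the trifluoromethoxy member lies 4.2 kcal/mol lower.

The reaction energies in a conductor-like polarizable continuum model of toluene are 14.7 kcal/mol (the acetoxymethyl member) and 10.5 kcal/mol (the trifluoromethoxy member); the trifluoromethoxy member's reaction energy is the lower of the two, by 4.2 kcal/mol.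

The difference, the trifluoromethoxy member's reaction energy less the acetoxymethyl member's, is what a formal exchange would cost or give: the trifluoromethoxy member's reaction forwards together with the acetoxymethyl member's backwards.

Putting the conductor-like model of toluene in place of the gas phase shifts the acetoxymethyl member's reaction energy by -1.2 kcal/mol and the trifluoromethoxy member's by -1.2 kcal/mol; the difference is -4.2 kcal/mol both times: unchanged to the tenth.

For 75 counted pairs from 57 reactions of the class, a reaction energy shifts by 0.9 kcal/mol in the median, a difference by 0.1 kcal/mol (sizes only); eight in ten differences change by 0.3 kcal/mol at most; 55 pairs can be ranked in the gas phase, and in the conductor-like model of toluene the ranking is unchanged in 54, reversed in none and lost, as too close, in 1; this pair is one of the pairs counted for the class.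

In the case of one more pair from this class, no correction is applied: the difference in the gas phase is taken over in the conductor-like model of toluene, and eight times out of ten that misses by 0.3 kcal/mol or less; of the 55 ranked pairs the ranking survives in 54; a difference changes by 0.1 kcal/mol in the median, a reaction energy on its own shifts by 0.9 kcal/mol: at least twice as much; the 0.3 kcal/mol reflects how the differences scatter, not how accurate the continuum model is.

The rule holds exactly here: the difference is the same to the tenth at both settings; in the gas phase as in the conductor-like model of toluene, the lower reaction energy belongs to the trifluoromethoxy member.

How often such an estimate holds was counted on some computed cases of the class; for further cases it may hold less often.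

With the geometries unchanged, a better level, ωB97M-V/def2-TZVP, gives gas-phase reaction energies of +9.8 kcal/mol for the acetoxymethyl member and +5.5 kcal/mol for the trifluoromethoxy member.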